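Reading `C[C:4](=[O:7])[N:1](C)[Si:5](C)(C)c1ccncc1>>C/[C:4]([O:7][Si:5](C)(C)c1ccncc1)=[N:1]\C`, the bond to make is Si5-O7 and the bond to break is Si5-N1. The step drawn here, read from left to right, is a 1,3-shift of a silyl group from nitrogen to oxygen.

The left-hand molecule is an acetamide with a silyl group on its nitrogen. C4 is the amide carbon: it carries a methyl group, a double bond to O7 and a single bond to N1. Besides C4, N1 carries a methyl group and Si5, so this nitrogen has no hydrogen on it. Si5 has four groups around it: N1, two methyl groups and a pyridine ring. That six-membered ring is joined to Si5 through the ring carbon opposite the ring nitrogen. The ring nitrogen is a second nitrogen in the molecule, and none of the bonds of the ring stands on the list of those that change. N1 and O7 are both bonded to C4, so the atom that gives up the silyl group and the atom that takes it are neighbours of one carbon. The reacting atoms are these four: N1, C4, O7 and Si5.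

The right-hand molecule is a silyl imidate. Si5-O7 is its new bond, N1-C4 rises to a double bond and C4-O7 drops to a single bond. N1 now bears its methyl group and C4 alone, while O7 links C4 to Si5. Across the new double bond, the methyl group on N1 and the methyl group on C4 are drawn on the same side.

Gas phase, electronic energies, barriers from the reactant at its lowest located minimum; the geometries come from B3LYP-D3(BJ)/def2-SVP. At B3LYP-D3(BJ)/def2-SVP this step's barrier is 15.7 kcal/mol, at ωB97M-V/def2-TZVP 13.3 kcal/mol: a move by -2.4 kcal/mol. That move has a median of -2.1 kcal/mol in its class (77 steps computed alike) and runs from -3.8 kcal/mol to -1.5 kcal/mol in eight of ten: this step lies inside that span. In eight of ten or more of these steps the class's median, added to the barrier at B3LYP-D3(BJ)/def2-SVP, gave the barrier at ωB97M-V/def2-TZVP to within 1.7 kcal/mol: on a next step of the class computed alike allow for that much. On this step itself 15.7 kcal/mol with the median added gives 13.6 kcal/mol, 0.3 kcal/mol from the 13.3 kcal/mol at ωB97M-V/def2-TZVP: within that allowance.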